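`C/[N:3]=[N:5]/[C:9](C)(C)[C:8](=O)O`

Two methyl groups and a carboxylic acid group sit on C9 in the step `C/[N:3]=[N:5]/[C:9](C)(C)[C:8](=O)O>>C/[N:3]=[N+:5](\[C:8](=O)O)[C-:9](C)C`, and the fourth bond of C9 runs to N5, one end of a nitrogen-nitrogen double bond whose other end, N3, bears a methyl group. In this step a carbon-nitrogen bond forms and a carbon-carbon bond breaks; the steps of its class, steps that start from one molecule, taken from two public data sets and computed anew, all share this pattern of bonds between the same elements. Of a structure only the changing bonds, and which of them have an atom in common, decide on membership; 10 non-hydrogen atoms is the largest member's size. The reactant is an open chain and uncharged as drawn. C8 is the carbon of the acid group, bearing a carbonyl oxygen and a hydroxyl group, and C9 is a quaternary carbon. N5 has two neighbours, N3 and C9. The reacting atoms number four: N3, N5, C8 and C9. C8-N5 forms and C9-C8 breaks. The ring of the reacting atoms at the saddle point holds C8, C9 and N5, with N3 outside it. New in the product is a nitrogen atom with three neighbours: N5 bears N3, C8 and C9 and a formal positive charge, while C9, bonded now to N5 and its two methyl groups alone, bears a formal negative charge. The two formal charges sit on adjacent atoms and cancel, and the molecule as drawn is neutral overall. Measured from the minimum at the reactant end of the path, the two barriers share one level, B3LYP-D3(BJ)/def2-SVP in the gas phase, which also gave geometries and harmonic frequencies; in this class one molecule passes through the saddle point. To the electronic barrier is added the change in zero-point energy, the energy that a molecule's vibrations keep even at absolute zero. This step has an electronic barrier of 48.2 kcal/mol; with zero-point energy it stands at 46.5 kcal/mol: a correction of -1.7 kcal/mol. Over 250 counted steps of the class: a median correction of -2.1 kcal/mol, -3.1 kcal/mol to -1.7 kcal/mol for four in five; this step's correction lies at the upper end of that range. On a further step of the class take 2.1 kcal/mol off the electronic barrier and keep a margin of 1.0 kcal/mol: that held in at least four of five counted steps. What the median correction gives here, 46.1 kcal/mol, misses the computed 46.5 kcal/mol by 0.4 kcal/mol: inside the margin. B3LYP-D3(BJ)/def2-SVP puts this step's electronic barrier too low: on the same geometries ωB97M-V/def2-TZVP gives 56.0 kcal/mol.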